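`COC(=O)[C:3]1=[C:9](c2ccc(C#N)cc2)[CH2:1][C:2](=O)[O:6][CH2:5]1`

A methyl ester group sits on C3 and a phenyl ring with a para cyano group sits on C9, and these two carbons share the ring double bond of the reactant: `COC(=O)[C:3]1=[C:9](c2ccc(C#N)cc2)[CH2:1][C:2](=O)[O:6][CH2:5]1>>COC(=O)[C:3]([C:9](c1ccc(C#N)cc1)=[CH2:1])=[CH2:5].O=[C:2]=[O:6]`. The step drawn here, read from left to right, is a retro-hetero-Diels-Alder loss of carbon dioxide from a 3,6-dihydro-2-pyranone to a diene. The reactant is a six-membered ring of five carbons and one oxygen, read around as C3, C9, C1, C2, O6, C5. C1 is a methylene group between C9 and the carbonyl carbon C2. C2 bears an exocyclic carbonyl oxygen, which carries no label, and is joined by a single bond to the ring oxygen O6. C5 is a second methylene group, between O6 and C3. Neither methylene carbon bears a substituent beyond its two hydrogens. The ester group on C3 and the aryl ring on C9 stay on their carbons throughout the step as drawn. Two ring bonds break: C1-C2 and C5-O6. These two bonds flank C2-O6, so C2 and O6 leave the ring as one unit, along with the carbonyl oxygen. C1-C9 rises to a double bond. C3-C5 rises to a double bond. O6-C2 rises to a double bond. C9-C3 drops to a single bond. The diene `[CH2:5]=[C:3]([C:9](=[CH2:1])c1ccc(C#N)cc1)C(=O)OC` is open-chain, with methylene ends at C1 and C5; C2 now stands in carbon dioxide, `O=C=O`, doubly bonded to both its oxygens. Barriers from the reactant at its lowest located minimum, in electronic energy, in the gas phase, on geometries optimised at B3LYP-D3(BJ)/def2-SVP. -2.3 kcal/mol: by so much this step's barrier moves from B3LYP-D3(BJ)/def2-SVP, 38.6 kcal/mol, to B3LYP-D3(BJ)/def2-TZVP, 36.3 kcal/mol. For that change the class's median is -2.9 kcal/mol over 476 steps computed alike; eight of ten lie between -3.5 kcal/mol and -2.3 kcal/mol; this step lies at the upper edge of that span. Add the class's median to a barrier at B3LYP-D3(BJ)/def2-SVP: in eight of ten or more of these steps the sum lay within 0.6 kcal/mol of the barrier at B3LYP-D3(BJ)/def2-TZVP; on a next step of the class allow for as much. This step's own sum, 35.7 kcal/mol, misses its barrier at B3LYP-D3(BJ)/def2-TZVP by 0.6 kcal/mol: within the allowance.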